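The xanthate ester `CSC(=S)OC[C@H](C)C(C)=O` bears an acetyl group on the second carbon from its ester oxygen, and the product side holds `CSC(=O)S` and `C=C(C)C(C)=O`: `CS[C:3](=[S:2])[O:5][CH2:8][C@H:4](C)C(C)=O>>CS[C:3]([SH:2])=[O:5].CC(=O)[C:4](C)=[CH2:8]`. As drawn, from left to right, this step is a Chugaev elimination. In the reactant, O5 links the thiocarbonyl carbon C3 to the methylene carbon C8. C3 also carries a methylsulfanyl group, and S2 is its thione sulfur. C4, the neighbour of C8, is a stereocentre bearing H4, a methyl group and the acetyl group. On the product side, H4-S2 is a new bond, while H4-C4 and C8-O5 are gone: one bond forms and two break. C4-C8 rises to a double bond. O5-C3 also rises to a double bond, and C3-S2 drops to a single bond. The sulfur-containing product is a monoester of dithiocarbonic acid: C3 is now a carbonyl carbon with O5 as its oxygen, and S2 is a thiol sulfur carrying the former H4. The other product is an enone, a methyl ketone in which C8 is the terminal methylene carbon of the new double bond. The acetyl carbonyl group stands directly on C4, and the new double bond is conjugated with it. Neither product has a stereocentre as drawn. The two reaction energies told here are taken between the separate, relaxed molecules of the two sides, as the product side's energy less the reactant side's; the class is one in which one molecule becomes two; geometries, harmonic frequencies and energies are all computed at B3LYP-D3(BJ)/def2-SVP in the gas phase; each species counts as an ideal gas at 1 atm, 298.15 K. In electronic energy the reaction energy is 11.1 kcal/mol, in free energy -6.9 kcal/mol: this step's correction comes to -18.0 kcal/mol. One molecule ends as two, so vibration has turned into free motion: the entropy term alone comes to -13.7 kcal/mol; the remaining -4.3 kcal/mol of the correction comes from zero-point energy and thermal enthalpy. Over 8,144 computed steps of every class in which one molecule becomes two (up to 24 non-hydrogen atoms), the median correction is -15.1 kcal/mol, four in five from -17.1 kcal/mol to -13.3 kcal/mol; so a step of no known class is estimated by its electronic reaction energy less 15.1 kcal/mol, with 2.0 kcal/mol as the margin. The margin is too narrow for some kinds of splitting, though, which take off about 18 kcal/mol. Within the class, over 152 counted steps, the correction has its median at -18.1 kcal/mol; -19.3 kcal/mol to -17.2 kcal/mol holds four of five; this step lies inside that range. Knowing the class sharpens the estimate: take 18.1 kcal/mol off the electronic reaction energy of a further step to reach the one in free energy, margin 1.2 kcal/mol, that range's farthest reach from its median; such a margin covers the correction alone and says nothing of how accurate either reaction energy is. Here the rule by the count of molecules yields -4.0 kcal/mol and the calculation -6.9 kcal/mol: a gap of 2.9 kcal/mol, outside that rule's margin of 2.0 kcal/mol. With the class's median instead, 11.1 kcal/mol less 18.1 kcal/mol makes -7.0 kcal/mol, 0.1 kcal/mol away from the computed -6.9 kcal/mol, inside the class's margin of 1.2 kcal/mol; on this step the class's rule is the closer of the two.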